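What sits on the reacting atoms? The step as drawn is `C[S@H+:2][Si-:6](c1ccncc1)c1ccncc1>>C[S:2][SiH:6](c1ccncc1)c1ccncc1`. On the left, S2 carries a methyl group, H2 and a bond to Si6. Besides that bond, Si6 carries two pyridine rings, each joined through the ring carbon opposite the ring nitrogen. Each ring nitrogen lies four bonds from Si6.

The step drawn here, read from left to right, is a shift of a hydrogen from sulfur to silicon in the Lewis adduct of a silylene with a single thiol molecule, the second half of the insertion into the S-H bond, computed in the gas phase.

Which formal charges does the drawing show? S2 bears a positive formal charge. The formal charge on Si6 is negative. The two charges stand on neighbouring atoms and cancel over the molecule.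

Which bonds change? H2 is the one atom that changes its partner: the S2-H2 bond breaks and the Si6-H2 bond forms. The drawing holds one molecule on each side, and H2 passes between two atoms that are bonded to each other.

What is new in the product? In `C[S:2][SiH:6](c1ccncc1)c1ccncc1` both formal charges are gone. Si6 now bears four groups: the former H2, S2 and the two pyridine rings. S2 is now bonded to the methyl carbon and to Si6.

Electronic energies in the gas phase, barriers from the reactant at its lowest located minimum; both levels on geometries from B3LYP-D3(BJ)/def2-SVP. 14.2 kcal/mol at B3LYP-D3(BJ)/def2-SVP, 14.6 kcal/mol at B3LYP-D3(BJ)/def2-TZVP: this step's barrier moves by +0.4 kcal/mol between the two. In its class 141 steps are computed alike, median move +1.1 kcal/mol; eight of ten are found in the span from +0.3 kcal/mol to +1.5 kcal/mol: this step lies inside that span. In eight of ten or more of these steps the class's median, added to the barrier at B3LYP-D3(BJ)/def2-SVP, gave the barrier at B3LYP-D3(BJ)/def2-TZVP to within 0.8 kcal/mol: on a next step of the class computed alike allow for that much. With no median added, this step's two barriers, 14.2 kcal/mol and 14.6 kcal/mol, are 0.4 kcal/mol apart; the sum with the median is 15.3 kcal/mol, 0.7 kcal/mol the distance left: within the allowance; on this step the median added makes the miss larger, not smaller. The 141 steps counted include this step.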